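In the reaction as drawn, `COc1cccc([C:1](=O)[C@@:9]2(C)[CH:5]=[CH:8][CH:4]=[CH:7]2)c1>>COc1cccc([C:1](=O)[C@@H:5]2[C:9](C)=[CH:7][CH:4]=[CH:8]2)c1`, C9 carries a methyl group and the carbonyl carbon C1, and C1 carries the ketone oxygen and a benzene ring with a methoxy group meta to the point of attachment. As drawn, from left to right, this step is a [1,5]-sigmatropic shift of an acyl group around a cyclopentadiene ring.

The reactant is an aryl ketone whose acyl carbon C1 is joined at C9 to a five-membered carbocycle. C9 has four carbon neighbours: C1, the methyl carbon, C5 and C7. It is the one saturated atom of the ring. The other four ring atoms, C5, C8, C4 and C7, each bear one hydrogen and make up a diene, with double bonds at C5-C8 and C4-C7 and a single bond at C8-C4. C5 and C7 both flank C9, so the acyl group has two neighbouring ring carbons as drawn, and the reaction as written takes it to C5.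

C1-C9 breaks and C1-C5 forms. Around the ring, C9-C7 rises to a double bond and C8-C4 rises to a double bond, while C5-C8 drops to a single bond and C4-C7 drops to a single bond. The methyl group stays on C9, and the carbonyl oxygen and the aryl ring stay on C1. The ring keeps its five carbon atoms.

In the product, `COc1cccc([C:1](=O)[C@H:5]2[CH:8]=[CH:4][CH:7]=[C:9]2C)c1`, C5 is now the saturated ring atom and bears its hydrogen and the acyl group, and C9 is an alkene carbon bearing the methyl group.

Electronic energies in the gas phase, barriers from the reactant at its lowest located minimum; both levels on geometries from B3LYP-D3(BJ)/def2-SVP. +2.9 kcal/mol: by so much this step's barrier moves from B3LYP-D3(BJ)/def2-SVP, 26.7 kcal/mol, to ωB97M-V/def2-TZVP, 29.6 kcal/mol. Eight of ten of the 60 steps of its class computed alike show a move between 0.0 kcal/mol and +3.2 kcal/mol, with a median of +2.2 kcal/mol: this step lies inside that span. In eight of ten or more of these steps the class's median, added to the barrier at B3LYP-D3(BJ)/def2-SVP, gave the barrier at ωB97M-V/def2-TZVP to within 2.2 kcal/mol: on a next step of the class computed alike allow for that much. On this step itself 26.7 kcal/mol with the median added gives 28.9 kcal/mol, 0.7 kcal/mol from the 29.6 kcal/mol at ωB97M-V/def2-TZVP: within that allowance.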